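Where on its path does the saddle point of this step lie, and where does that place it among the steps of its class?

At the reactant end of the path, before any bond has started to change, there are two molecules with all their drawn bonds intact. The reaction that starts from them is `O=c1o[cH:8][cH:3][cH:5][c:1]1Cl.c1coc([C:2]#[CH:9])c1>>O=C1O[C@@H:8]2[CH:3]=[CH:5][C@@:1]1(Cl)[C:2](c1ccco1)=[CH:9]2`. As drawn, from left to right, this step is a Diels-Alder reaction of a 2-pyrone with an alkyne.

The pyrone is a six-membered ring of five carbon atoms and one oxygen atom, and the carbon next to that oxygen is the carbonyl carbon, so the ring holds a cyclic ester. Going round `O=c1o[cH:8][cH:3][cH:5][c:1]1Cl` from the carbonyl carbon, the ring runs through C1, C5, C3 and C8 to the ring oxygen, which closes back onto the carbonyl carbon. Written with localised bonds, C1-C5 and C3-C8 are double bonds, and C5-C3 is the single bond between them. C1 bears the chlorine atom and stands next to the carbonyl carbon. C8 bears one hydrogen atom and stands next to the ring oxygen. C5 and C3 each bear one hydrogen atom.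

The alkyne `c1coc([C:2]#[CH:9])c1` has a triple bond between C2 and C9. C9 bears one hydrogen atom. C2 bears a furan ring, joined through the furan carbon next to the furan oxygen.

Two bonds form, both between the two molecules. C1-C2 joins the chlorine-bearing carbon of the pyrone to the furan-bearing carbon of the alkyne. C8-C9 joins the oxygen-bound carbon of the pyrone to the hydrogen-bearing carbon of the alkyne. The remaining four changes are changes of order: C1-C5 drops to a single bond, C3-C8 drops to a single bond, C5-C3 rises to a double bond, and C2-C9 drops to a double bond. The carbonyl group, the ring oxygen, the chlorine atom and the furan ring hold no bond on this list.

The product `O=C1O[C@@H:8]2[CH:3]=[CH:5][C@@:1]1(Cl)[C:2](c1ccco1)=[CH:9]2` is a bridged molecule. C1 and C8 are its bridgehead atoms, linked by three bridges: C5 and C3 with their double bond, C2 and C9 with theirs, and the ester group. C1 keeps its chlorine atom, C8 keeps its hydrogen atom and the ring oxygen, and C2 keeps the furan ring.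

A bond's progress is the share made of its change in Wiberg bond order from end to end of the path; the energies, electronic, in the gas phase, at B3LYP-D3(BJ)/def2-SVP, count from the complex of the two partners. The step has a barrier of 21.6 kcal/mol and a reaction energy of -26.0 kcal/mol. The saddle point in numbers: C1-C2 2.79 Å (bond order 0.13) and C8-C9 1.95 Å (bond order 0.49). On the mean the two forming bonds have come 31% of their way at the saddle point; the 157 steps of its class computed alike show a median of 33%, eight of ten between 31% and 35%: this step lies at the lower edge of that span, within a point of its end. Of these steps the half with a reaction energy of -31.9 kcal/mol or under has its saddle points at a median of 32%, the other half at 34%: in this class the bonds have come less far at the saddle points of the more downhill steps; this step is of the less downhill half. Three classes computed alike, in the order of their median reaction energies, each with that median and with the median of how far the bonds have come at its saddle points: a 1,3-dipolar cycloaddition of a nitrile imine to an alkyne, 156 steps: -108.0 kcal/mol, 15%; this step's class, 157 steps: -31.9 kcal/mol, 33%; a loss of carbon dioxide from a 1,3,4-oxadiazol-2(3H)-one to a nitrile imine, 89 steps: +38.3 kcal/mol, 70%. Eight of ten or more of the steps of this step's class keep within 2 points of its median; allow for as much on a next step of the class; less far the more downhill that next step is.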